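`C=[C:1](C(C)N)[CH2:8][NH2:3]`

For the bonds that have to be made and broken at C1, C8 and H8, the starting point is the drawn reaction: `C=[C:1](C(C)N)[CH2:8][NH2:3]>>[NH2+:3]=[CH-:8].C=[CH:1]C(C)N`. Sorted by what happens to the bonds, this step stands with steps that start from one molecule, from two public data sets, recomputed at one level, in which likewise a carbon-hydrogen bond forms, a carbon-carbon bond breaks, a carbon-hydrogen bond breaks and a carbon-nitrogen single bond becomes a double bond. Of a structure only the changing bonds, and which of them have an atom in common, decide on membership; 10 non-hydrogen atoms is the largest member's size.

The reactant, `C=[C:1]([CH2:8][NH2:3])C(C)N`, is one open-chain molecule with two amino groups. One bond has to form, C1-H8, and two have to break, C8-H8 and C8-C1. C1 is an alkene carbon and bears no hydrogen as drawn: it carries a terminal methylene through its double bond, a side-chain carbon that bears a methyl group, an amino group and a hydrogen, and C8 through a single bond. C8 is a methylene carbon, with H8, a second hydrogen and the nitrogen N3 as its other three neighbours. N3 is the nitrogen of the second amino group and carries two hydrogens. The three bonds C1-H8, C8-H8 and C8-C1 all run among the same three atoms, C1, C8 and H8. At the saddle point these three atoms form a ring, and N3, the fourth reacting atom, lies outside it.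

The step turns one molecule into two. In one product, `[CH-:8]=[NH2+:3]`, C8-N3 rises to a double bond, C8 bears a single hydrogen, and the drawing gives N3 a formal positive charge and C8 a formal negative one. In the other product, `C=[CH:1]C(C)N`, C1 bears the former H8 where C8 stood.

In this class one molecule passes through the saddle point; level, geometries and harmonic frequencies: B3LYP-D3(BJ)/def2-SVP; an ideal gas, 298.15 K, 1 atm; barriers count from the minimum at the reactant end of the path. A Gibbs free energy of activation adds to the electronic barrier the changes in zero-point energy, thermal enthalpy and, times minus the temperature, entropy. This step has an electronic barrier of 76.6 kcal/mol; in free energy it stands at 71.4 kcal/mol: a correction of -5.2 kcal/mol. The entropy term alone comes to -0.9 kcal/mol: a single molecule keeps its translation and nearly all its rotation on the way to the saddle point. 89 steps of the class are counted: their median correction is -5.5 kcal/mol, and four of five run from -6.4 kcal/mol to -4.3 kcal/mol; this step's correction lies inside that range. For a further step of the class: its electronic barrier less 5.5 kcal/mol, margin 1.2 kcal/mol: enough in at least four of five counted steps. 76.6 kcal/mol less 5.5 kcal/mol leaves 71.1 kcal/mol; computed: 71.4 kcal/mol; the gap, 0.3 kcal/mol, lies inside the margin.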